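How high is the barrier for `C1COC([C:6](COC/[CH:1]=[CH:4]/[CH:5]=[CH2:3])=[CH2:8])O1>>C1COC([C@:6]23COC[C@@H:1]2[CH:4]=[CH:5][CH2:3][CH2:8]3)O1`, and how far does that number differ from one level of theory to the next?

Start with the bonds. C3-C8 is a new bond and C1-C6 is a new bond, both between carbons. C1-C4 drops to a single bond, C3-C5 drops to a single bond and C6-C8 drops to a single bond, while C4-C5 rises to a double bond. No bond breaks outright, and no atom leaves the molecule.

Now read the chain with me. C1, C4, C5 and C3 make up the conjugated unit at one end, and C6 and C8 make up the double bond at the other. The link between them runs from C1 through a methylene group, the ether oxygen and a second methylene group to C6, which also carries the ring with two oxygens. C3 and C8 are the two terminal methylene carbons, so C3-C8 joins the free ends. The product then holds a six-membered carbon ring of C1, C4, C5, C3, C8 and C6, and a five-membered ring containing the ether oxygen.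

As drawn, from left to right, this step is an intramolecular Diels-Alder reaction.

The saddle point and the minima on both sides were optimised at B3LYP-D3(BJ)/def2-SVP, and every other level here is a single point on those geometries. So there are three questions to put. How high does the saddle point stand above the reactant? What energy separates the reactant from the product? And what does each level give for those two numbers?

To begin, what follows is electronic energy at B3LYP-D3(BJ)/def2-SVP in the gas phase wherever nothing else is named, with each barrier counted from the reactant at its lowest located minimum.

For this ring closure the calculation finds a barrier in electronic energy above the reactant at its lowest located minimum at B3LYP-D3(BJ)/def2-SVP in the gas phase that comes to 22.7 kcal/mol. The step carries a -30.5 kcal/mol reaction energy in electronic energy between the separate, relaxed molecules of the two sides at B3LYP-D3(BJ)/def2-SVP in the gas phase.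

Next comes the level that keeps the basis set of the geometry's own level and has another functional. That single point gives a barrier in electronic energy above the reactant at its lowest located minimum at PBE0-D3(BJ)/def2-SVP//B3LYP-D3(BJ)/def2-SVP in the gas phase that comes to 20.4 kcal/mol. Set against B3LYP-D3(BJ)/def2-SVP, PBE0-D3(BJ)/def2-SVP//B3LYP-D3(BJ)/def2-SVP lowers the barrier, counted from the reactant at its lowest located minimum, by 2.3 kcal/mol, both in electronic energy in the gas phase. For the whole step it has a -41.1 kcal/mol reaction energy in electronic energy between the separate, relaxed molecules of the two sides at PBE0-D3(BJ)/def2-SVP//B3LYP-D3(BJ)/def2-SVP in the gas phase.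

Then take a pair of levels that share one functional and differ in basis set. The first of the pair yields a barrier in electronic energy above the reactant at its lowest located minimum at M06-2X/6-311+G(d,p)//B3LYP-D3(BJ)/def2-SVP in the gas phase that comes to 25.5 kcal/mol. Set against B3LYP-D3(BJ)/def2-SVP, M06-2X/6-311+G(d,p)//B3LYP-D3(BJ)/def2-SVP raises the barrier, counted from the reactant at its lowest located minimum, by 2.8 kcal/mol, both in electronic energy in the gas phase. Its figure for the whole step is a -32.7 kcal/mol reaction energy in electronic energy between the separate, relaxed molecules of the two sides at M06-2X/6-311+G(d,p)//B3LYP-D3(BJ)/def2-SVP in the gas phase.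

The second of the pair yields a barrier in electronic energy above the reactant at its lowest located minimum at M06-2X/def2-TZVP//B3LYP-D3(BJ)/def2-SVP in the gas phase that comes to 26.7 kcal/mol. Set against B3LYP-D3(BJ)/def2-SVP, M06-2X/def2-TZVP//B3LYP-D3(BJ)/def2-SVP raises the barrier, counted from the reactant at its lowest located minimum, by 4.0 kcal/mol, both in electronic energy in the gas phase. Its figure for the whole step is a -30.4 kcal/mol reaction energy in electronic energy between the separate, relaxed molecules of the two sides at M06-2X/def2-TZVP//B3LYP-D3(BJ)/def2-SVP in the gas phase.

The last level uses that second basis set with a functional of its own, and the single point there gives a barrier in electronic energy above the reactant at its lowest located minimum at ωB97M-V/def2-TZVP//B3LYP-D3(BJ)/def2-SVP in the gas phase that comes to 26.8 kcal/mol. Set against B3LYP-D3(BJ)/def2-SVP, ωB97M-V/def2-TZVP//B3LYP-D3(BJ)/def2-SVP raises the barrier, counted from the reactant at its lowest located minimum, by 4.1 kcal/mol, both in electronic energy in the gas phase. The whole step at this last single point comes with a -33.8 kcal/mol reaction energy in electronic energy between the separate, relaxed molecules of the two sides at ωB97M-V/def2-TZVP//B3LYP-D3(BJ)/def2-SVP in the gas phase.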